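In `C=[N:2][C@H:1](N)[N:5](C)[CH:9]=C>>C/[N:5]=[CH:1]/N.C=[N:2][CH:9]=C`, C1 is a stereocentre that bears a hydrogen and an amino group between N2 and N5, N2 carries a methylene end through a double bond, N5 carries a methyl group, and C9 is the inner carbon of a vinyl group on N5.

In this step, as in every member of its class, a carbon-nitrogen bond forms, two carbon-nitrogen bonds break and a carbon-nitrogen single bond becomes a double bond; the members are steps that start from one molecule, all from a public data set and recomputed here.

For the class it counts which bonds change and which of them share an atom, nothing else in the molecule; no member has more than 10 non-hydrogen atoms.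

What is the starting molecule? It is the single species `C=[N:2][C@H:1](N)[N:5](C)[CH:9]=C`, and it holds no ring. Three nitrogens are present, all of them on C1, and N5 has three carbon neighbours: C1, C9 and the methyl carbon.

Which bonds change, and between which atoms? N5-C9 breaks and C9-N2 forms, and the vinyl group changes its nitrogen, from N5 to N2. C1-N2 breaks, and C1-N5 rises to a double bond. At the saddle point C1, N2, C9 and N5 form a ring of four atoms.

What comes out? The one molecule gives two. In `C/[N:5]=[CH:1]/N` the new double bond joins C1 to N5, and C1 bears the hydrogen and the amino group. In `C=[N:2][CH:9]=C` the new bond joins C9 to N2, and N2 now bears the vinyl group and the methylene end.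

On geometries from B3LYP-D3(BJ)/def2-SVP throughout: electronic energies in the gas phase, with barriers from the minimum at the reactant end of the path.

Between B3LYP-D3(BJ)/def2-SVP and ωB97M-V/def2-TZVP this step's barrier moves by -0.2 kcal/mol: from 63.9 kcal/mol to 63.7 kcal/mol.

That move has a median of +0.1 kcal/mol in its class (162 steps computed alike) and runs from -2.4 kcal/mol to +4.5 kcal/mol in eight of ten: this step lies inside that span.

A small median move, +0.1 kcal/mol: the allowance is what to mind; what carries over to a next step computed alike is the barrier at B3LYP-D3(BJ)/def2-SVP plus the class's median, with an allowance of 4.4 kcal/mol, as an estimate of the barrier at ωB97M-V/def2-TZVP: eight of ten or more of the counted steps lay inside.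

Left as it stands, this step's 63.9 kcal/mol at B3LYP-D3(BJ)/def2-SVP lies 0.2 kcal/mol from its barrier at ωB97M-V/def2-TZVP; the class's median added gives a sum of 64.0 kcal/mol, 0.3 kcal/mol away: within the allowance; for this one step adding the median widens the miss.

This step belongs to the 162 steps counted.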